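The tert-butyl member: `CC(C)(C)/[CH:9]=[CH:2]/[CH2:8][N+:1](C)(C)[O-:5]>>CC(C)(C)[C@H:9]([CH:2]=[CH2:8])[O:5][N:1](C)C`. The 4-cyanophenyl member: `C[N+:1](C)([O-:5])[CH2:8]/[CH:2]=[CH:9]/c1ccc(C#N)cc1>>C[N:1](C)[O:5][C@@H:9](c1ccc(C#N)cc1)[CH:2]=[CH2:8]`.

The pair shown is made of two reactions of a single class: from left to right as drawn, a [2,3]-Meisenheimer rearrangement of an allylic amine oxide each time.

Same in both: the amine oxide nitrogen N1 with its two methyl groups and O5, plus the three-carbon chain C8, C2, C9. Left-hand side, each member: one molecule, N1 formally positive, O5 formally negative, N1 bonded to the methylene carbon C8, C8 bonded to C2, and C2 double-bonded to C9. Right-hand side, each member: again one molecule, this time with no formal charges anywhere. O5 now links N1 to C9, and C2 and C8 make up a vinyl end hanging off C9, with C8 as its terminal methylene.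

Bond changes, for both members alike: C9-O5 is the new bond and C8-N1 breaks. C2-C8 rises to a double bond, and C9-C2 drops to a single bond. C9 carries a stereocentre on the right-hand side as drawn.

The one group that differs sits on C9, an atom whose bonds change, and it is bonded directly to C9 on both sides. In the tert-butyl member that group is tert-butyl, attached through its central carbon. In the 4-cyanophenyl member it is a benzene ring attached through one ring carbon, with the cyano group on the ring carbon opposite, further off from C9.

The four reaction energies are computed at B3LYP-D3(BJ)/def2-SVP for the gas phase; reaction energies are ranked with their signs, the more negative being the lower, and not ranked at 1.0 kcal/mol or less apart; one definition serves both members: right-hand side less left-hand side, taken between the reactant and the product, each at its lowest located minimum; reactants and products keep the structures optimised at B3LYP-D3(BJ)/def2-SVP, where their harmonic frequencies are computed as well; free energy is meant at 298.15 K, with each molecule as an ideal gas at 1 atm.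

In electronic energy the reaction energy of the tert-butyl member is -16.0 kcal/mol and that of the 4-cyanophenyl member -11.5 kcal/mol: the tert-butyl member is lower in reaction energy by 4.5 kcal/mol.

For the reaction energy in free energy the calculation returns -17.3 kcal/mol for the tert-butyl member and -13.6 kcal/mol for the 4-cyanophenyl member: a difference of 3.7 kcal/mol, and the tert-butyl member lies lower.

The difference, the 4-cyanophenyl member's reaction energy less the tert-butyl member's, is what a formal exchange would cost or give: the 4-cyanophenyl member's reaction forwards together with the tert-butyl member's backwards.

As the kind of energy changes, the tert-butyl member's reaction energy shifts by -1.3 kcal/mol, the 4-cyanophenyl member's by -2.1 kcal/mol; the difference reads +4.5 kcal/mol in electronic energy and +3.7 kcal/mol in free energy and so changes by 0.8 kcal/mol.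

From 31 reactions of this class 40 pairs were formed and counted: a pair's difference changes by a median of 0.4 kcal/mol, against 2.0 kcal/mol for a reaction energy alone, both as sizes; in eight pairs out of ten the change is 0.7 kcal/mol or less; a lower member can be named in electronic energy in 22 pairs: in free energy the same member is lower in 17, the other in none, and the call is too close in 5; this pair is part of that count.

For one more pair from the class, take the difference as it stands in electronic energy and use that value in free energy: eight pairs out of ten stay within 0.7 kcal/mol; in 17 of the 22 ranked pairs the lower member stays the same; single reaction energies are shifted at least twice as much, 2.0 kcal/mol against 0.4 kcal/mol in the median; whether the harmonic treatment is right in itself, these counts do not say.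

Carried over unchanged, this pair's difference would be off by 0.8 kcal/mol, outside the 0.7 kcal/mol allowed; the tert-butyl member stays the lower member, in electronic energy and in free energy.

How often such an estimate holds was counted on some computed cases of the class; for further cases it may hold less often.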